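In `CO[Si:7]C.COc1cccc([SiH3:3])c1>>COc1cccc([SiH2:3][Si@H:7](C)OC)c1`, two bonds have to be made and one broken: Si7-Si3 forms, Si7-H3 forms, and Si3-H3 breaks. Si7 carries a methyl group and a methoxy group and has no hydrogen on the left of the arrow. Si3 carries three hydrogens, H3 among them, and a benzene ring with a methoxy group on it. On the right of the arrow, the former H3 is bonded to Si7, and Si3 and Si7 are joined to each other. As drawn, from left to right, this step is an insertion of a silylene into the Si-H bond of a hydrosilane.

How high is the barrier of this step? From which starting point is it counted? How far does the number move when the level of theory changes on the same geometries, and how far when the medium changes?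

What follows is electronic energy at ωB97M-V/def2-TZVP on geometries from B3LYP-D3(BJ)/def2-SVP in the gas phase, with each barrier counted from the separated molecules, wherever nothing else is named. For this step the calculation gives a 7.5 kcal/mol barrier above the separated molecules, in electronic energy at ωB97M-V/def2-TZVP//B3LYP-D3(BJ)/def2-SVP in the gas phase.

Two molecules come together here, so the starting point of the count is the next matter to settle. The two partners also form a complex at the reactant end of the path, and the same saddle point, referred to this complex, carries a 13.6 kcal/mol barrier above the complex of the two partners, in electronic energy at ωB97M-V/def2-TZVP//B3LYP-D3(BJ)/def2-SVP in the gas phase. As for the two starting points themselves, counted from the complex of the two partners the barrier in electronic energy at B3LYP-D3(BJ)/def2-SVP in the gas phase is 9.7 kcal/mol higher than counted from the separated molecules. One caution: in a basis of this size each partner borrows the other's basis functions once the two are close, which lowers the complex and the transition state by a few kcal/mol against the separated molecules (basis-set superposition).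

The level of theory comes next, with the saddle point and the minima held fixed. The barrier in electronic energy above the separated molecules in the gas phase, always with the saddle point and the minima on both sides as optimised at B3LYP-D3(BJ)/def2-SVP, comes to 7.3 kcal/mol at B3LYP-D3(BJ)/def2-SVP, 13.5 kcal/mol at B3LYP/6-31G(d), 8.9 kcal/mol at M06-2X/6-311+G(d,p) and 7.5 kcal/mol at ωB97M-V/def2-TZVP. Set beside the level of the geometries, going from B3LYP-D3(BJ)/def2-SVP to B3LYP/6-31G(d)//B3LYP-D3(BJ)/def2-SVP, in electronic energy in the gas phase, raises the barrier, counted from the separated molecules, by 6.2 kcal/mol. In the same comparison, going from B3LYP-D3(BJ)/def2-SVP to M06-2X/6-311+G(d,p)//B3LYP-D3(BJ)/def2-SVP, in electronic energy in the gas phase, raises the barrier, counted from the separated molecules, by 1.6 kcal/mol.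

Four continuum treatments then take the place of the medium. In the first, at B3LYP-D3(BJ)/def2-SVP, in electronic energy, a conductor-like polarizable continuum model of acetonitrile in place of the gas phase moves the barrier, counted from the separated molecules, by 0.6 kcal/mol: the two values count as about the same. In the second, at B3LYP-D3(BJ)/def2-SVP, in electronic energy, the SMD (solvation model based on density) continuum model of acetonitrile in place of the gas phase moves the barrier, counted from the separated molecules, by 0.8 kcal/mol: the two values count as about the same. In the third, at B3LYP-D3(BJ)/def2-SVP, in electronic energy, a conductor-like polarizable continuum model of toluene in place of the gas phase moves the barrier, counted from the separated molecules, by 0.3 kcal/mol: the two values count as about the same. In the fourth, at B3LYP-D3(BJ)/def2-SVP, in electronic energy, the SMD (solvation model based on density) continuum model of toluene in place of the gas phase moves the barrier, counted from the separated molecules, by 0.7 kcal/mol: the two values count as about the same.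

There remains the place where the step leads, with Si7 now bonded to both Si3 and the former H3. The step has a reaction energy of -32.2 kcal/mol between the minima at the two ends of the path, in electronic energy at B3LYP-D3(BJ)/def2-SVP in the gas phase. The step also has a reaction energy of -33.8 kcal/mol between the minima at the two ends of the path, in electronic energy at ωB97M-V/def2-TZVP//B3LYP-D3(BJ)/def2-SVP in the gas phase.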